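Let me start with what the forecaster had on the desk: the structures, the bonds that change, the level, the medium and the question asked. It saw no number from the calculation. You get the same view: `C[C:5]1(C)[CH:3]=[CH:1][C:6](C2CCC2)=[CH:2][S:4]1>>C[C:5](C)=[CH:3]/[CH:1]=[C:6](/C1CCC1)[CH:2]=[S:4]`.

Read the left side with me. Which ring do you see? It has six atoms: S4, C5, C3, C1, C6 and C2. C5 is saturated and carries two methyl groups, and C6 carries a cyclobutyl ring. Now compare the right side. S4-C5 breaks. S4-C2, C5-C3 and C1-C6 each rise to a double bond, while C3-C1 and C6-C2 each drop to a single bond. The step drawn here, read from left to right, is a six-electron ring opening of a 2H-thiopyran, in which the bond from sulfur to the saturated ring carbon breaks, to an open-chain thiocarbonyl compound with a cis middle double bond.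

Now put yourself in the forecaster's seat. What should such an opening cost, and what should its saddle point look like? The forecaster reasoned that a tertiary C5 should make S4-C5 the weakest single bond of the ring and lower the barrier. The forecaster argued that a long, soft carbon-sulfur bond should help in the same direction. Against that, the forecaster expected a weak carbon-sulfur double bond in the product, and it reasoned that the open form should lie above the ring. The forecaster concluded that an uphill opening should put the transition state late, on the product side. It expected S4-C5 to be stretched well toward the open chain at that point, from a bond it thought long to begin with. The forecaster inferred a single figure for the barrier from these pulls, and it guessed a single separation for S4 and C5.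

Now we turn to the calculation. The level is ωB97M-V/def2-TZVP//B3LYP-D3(BJ)/def2-SVP in the gas phase, the energies are given in electronic energy and a barrier is counted from the reactant at its lowest located minimum, unless something else is named.

Begin at the two ends of the path, where the calculation gives a 17.2 kcal/mol reaction energy between the reactant and the product, each at its lowest located minimum, in electronic energy at ωB97M-V/def2-TZVP//B3LYP-D3(BJ)/def2-SVP in the gas phase. How high is the pass between them? One set of structures, the saddle point and the minima on both sides as optimised at B3LYP-D3(BJ)/def2-SVP, gives a barrier in electronic energy above the reactant at its lowest located minimum in the gas phase of 24.5 kcal/mol at B3LYP-D3(BJ)/def2-SVP, 23.8 kcal/mol at B3LYP-D3(BJ)/6-31G(d), 31.3 kcal/mol at M06-2X/def2-TZVP, 31.4 kcal/mol at ωB97X-D/def2-TZVP and 32.7 kcal/mol at ωB97M-V/def2-TZVP. The blind forecast of 26.0 kcal/mol for the barrier in electronic energy above the reactant at its lowest located minimum at ωB97M-V/def2-TZVP//B3LYP-D3(BJ)/def2-SVP in the gas phase turned out 6.7 kcal/mol too low.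

What does a solvent continuum around the molecule do to that climb? Going from the gas phase to the SMD (solvation model based on density) continuum model of acetonitrile at B3LYP-D3(BJ)/def2-SVP, in electronic energy, moves the barrier, counted from the reactant at its lowest located minimum, by 0.5 kcal/mol: the two values count as about the same. And with the second solvent? Going from the gas phase to the SMD (solvation model based on density) continuum model of toluene at B3LYP-D3(BJ)/def2-SVP, in electronic energy, moves the barrier, counted from the reactant at its lowest located minimum, by 0.4 kcal/mol: the two values count as about the same.

Now take the saddle point itself. How far apart are S4 and C5 when the molecule crosses it? The optimised structures have S4-C5 at 1.86 Å at the reactant end of the path and S4-C5 at 2.63 Å at the transition state. The forecast of 2.35 Å for S4-C5 turned out 0.28 Å too short.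

Next come charges and bond orders. Charges are IAO charges and bond orders are Wiberg bond orders in the IAO basis, at B3LYP-D3(BJ)/def2-SVP. Look at the two atoms of the breaking bond. On the sulfur side you read S4 with a charge of 0.15 e at the reactant end of the path and S4 with a charge of -0.07 e at the transition state. The partner atom carries C5 with a charge of -0.01 e at the reactant end of the path and C5 with a charge of 0.12 e at the transition state.

And the bonds around the ring? Along the path the bonds change in one stage. At the saddle point you find S4-C5 with a bond order of 0.28 at the transition state. Across the ring, the same structure shows S4-C2 with a bond order of 1.56, C5-C3 with a bond order of 1.46 and C1-C6 with a bond order of 1.41. Beside these it shows C3-C1 with a bond order of 1.37 and C6-C2 with a bond order of 1.34. How far along is the breaking bond? S4-C5 has covered 74% of the way to its product bond order. The blind forecast that the transition state would be late holds: the saddle point is late.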